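I start with the bonds in `O=[C:4]=[C:7](Cl)Cl.CC[C:8]#[C:3]c1ccoc1>>CC[C:8]1=[C:3](c2ccoc2)[C:4](=O)[C:7]1(Cl)Cl`. C7-C8 has to form, and C4-C3 has to form. That makes two new bonds. C7 carries the two chlorines, and C4 carries the oxygen. C7-C4 is double in `O=[C:4]=[C:7](Cl)Cl`, and it drops to a single bond. C8 carries the ethyl group, and C3 carries the furan ring. C3-C8 is triple in `CC[C:8]#[C:3]c1ccoc1` and double in `CC[C:8]1=[C:3](c2ccoc2)[C:4](=O)[C:7]1(Cl)Cl`. I trace the new connections: C7 to C8, C8 to C3, C3 to C4, C4 back to C7. So a ring of four carbons closes. The oxygen stays on C4 as a carbonyl group.

As drawn, from left to right, this step is a [2+2] cycloaddition of a ketene with an alkyne to a cyclobutenone.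

Now I pin down the structures. I take the saddle point and the minima on both sides as optimised at B3LYP-D3(BJ)/def2-SVP. Those structures stay fixed from here on. Every other level is a single point on them. That leaves three open questions. How far does each other level shift the barrier, and in which direction? How high is the barrier at each level? What reaction energy comes with each?

Energies are given in electronic energy at B3LYP-D3(BJ)/def2-SVP in the gas phase and a barrier is counted from the separated molecules, unless something else is named.

I take the shifts first. I begin with the level that keeps the functional and changes the basis set. Set against B3LYP-D3(BJ)/def2-SVP, B3LYP-D3(BJ)/6-31G(d)//B3LYP-D3(BJ)/def2-SVP lowers the barrier, counted from the separated molecules, by 2.2 kcal/mol; both barriers are in electronic energy in the gas phase. Now I take the level that changes both the functional and the basis set. Set against B3LYP-D3(BJ)/def2-SVP, M06-2X/6-311+G(d,p)//B3LYP-D3(BJ)/def2-SVP raises the barrier, counted from the separated molecules, by 4.0 kcal/mol; both barriers are in electronic energy in the gas phase.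

With both shifts settled, I turn to the barriers themselves, in the same order. I begin where the structures were found. The calculation gives the step a 6.3 kcal/mol barrier above the separated molecules, in electronic energy at B3LYP-D3(BJ)/def2-SVP in the gas phase. The single point with the changed basis set gives a 4.1 kcal/mol barrier above the separated molecules, in electronic energy at B3LYP-D3(BJ)/6-31G(d)//B3LYP-D3(BJ)/def2-SVP in the gas phase. The remaining single point gives a 10.3 kcal/mol barrier above the separated molecules, in electronic energy at M06-2X/6-311+G(d,p)//B3LYP-D3(BJ)/def2-SVP in the gas phase.

That leaves the other end of the path. How much energy lies between the two starting molecules and the four-membered ring product? I keep the same order. I begin with a -62.7 kcal/mol reaction energy between the separate, relaxed molecules of the two sides, in electronic energy at B3LYP-D3(BJ)/def2-SVP in the gas phase. Next comes a -64.7 kcal/mol reaction energy between the separate, relaxed molecules of the two sides, in electronic energy at B3LYP-D3(BJ)/6-31G(d)//B3LYP-D3(BJ)/def2-SVP in the gas phase. I close with a -59.7 kcal/mol reaction energy between the separate, relaxed molecules of the two sides, in electronic energy at M06-2X/6-311+G(d,p)//B3LYP-D3(BJ)/def2-SVP in the gas phase.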